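How far along its path does the saddle point of this step lie, and does that go with the rest of its class: `C/[C:3](=[N:8]\c1ccc(C#N)cc1)[O:6][c:4]1ccccc1>>C[C:3]([N:8](c1ccc(C#N)cc1)[c:4]1ccccc1)=[O:6]`?

The bonds to be made and broken come down to one of each: C4-N8 forms and C4-O6 breaks. The step drawn here, read from left to right, is a Chapman rearrangement. Let us read the two structures slowly, atom by atom, and see what changes its partner.

On the left stands an aryl imidate. Its central carbon, C3, carries a methyl group, a double bond to N8 and a single bond to O6. N8 bears a phenyl ring with a cyano group at the position opposite the nitrogen, a para-cyanophenyl group. O6 is joined on its other side to C4, and C4 is a ring carbon of a phenyl group with no substituent.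

On the right stands a tertiary amide. C3 carries the same methyl group, with a double bond to O6 and a single bond to N8. N8 is now bonded to three carbons: C3, the ring carbon of the para-cyanophenyl group, and C4. O6 ends as a carbonyl oxygen, with C3 as its sole partner.

So the phenyl group that C4 belongs to moves from O6 to N8. In the same step, O6-C3 rises to a double bond and C3-N8 drops to a single bond. C3 is bonded to both O6 and N8 on each side of the arrow.

Counting atoms, left and right have the same formula: this is a rearrangement of one molecule, with no partner coming in or going away. Both structures are neutral, and no formal charge stands on any atom. Each aryl ring is a six-membered ring of carbon on both sides of the arrow, and the cyano group stays where it is.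

At and next to the reacting atoms, then, we have the methyl group on C3, the para-cyanophenyl group on N8, and around C4 the other five carbons of its unsubstituted ring.

What remains is the place of the saddle point between the two ends of the path traced from it to both sides.

At B3LYP-D3(BJ)/def2-SVP in the gas phase: electronic energies, counted from the minimum at the reactant end of the path; a bond's progress is the share made of its change in Wiberg bond order between the path's two ends. 42.8 kcal/mol up to the saddle point, -13.8 kcal/mol from end to end of the path. At the saddle point C4-N8 measures 1.88 Å (bond order 0.47) and C4-O6 measures 1.78 Å (bond order 0.51). The 111 steps of its class, computed alike, have a median of 46% for how far the two forming and breaking bonds have come at the saddle point, and eight of ten lie between 45% and 47%; here it is 47% on the mean: this step lies at the upper edge of that span, within a point of its end. Cut in two at their median reaction energy, -18.7 kcal/mol, these steps stand so: the more downhill half has its saddle points at a median of 46%, the other half at 46%: within a point of each other: in this class the two halves do not part; this step is of the less downhill half. Beside two other classes computed alike, from the most downhill on, each with its median reaction energy and the median of how far the bonds have come at its saddle points: a 1,3-dipolar cycloaddition of an azomethine ylide to an alkene, 258 steps: -43.0 kcal/mol, 27%; this step's class, 111 steps: -18.7 kcal/mol, 46%; a 1,3-silyl shift of an allylsilane, 45 steps: +4.2 kcal/mol, 52%. Within one point of the median of this step's class: there lie eight of ten or more of its steps, and so much a next step of the class has to allow for.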